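I need two new bonds out of `O=[C:5]=[C:9](Cl)Cl.CC[C:6]#[C:7]CC#N>>CC[C:6]1=[C:7](CC#N)[C:9](Cl)(Cl)[C:5]1=O`: C9-C7 and C5-C6. No drawn bond has to break outright. C9-C5 is double in `O=[C:5]=[C:9](Cl)Cl` and drops to a single bond. C6-C7 is triple in `CC[C:6]#[C:7]CC#N` and ends up double. C5 keeps its oxygen and C9 keeps both chlorines. C6 carries the ethyl group and C7 the cyanomethyl group. The drawn product `CCC1=C(CC#N)C(Cl)(Cl)C1=O` has a four-membered ring. As drawn, from left to right, this step is a [2+2] cycloaddition of a ketene with an alkyne to a cyclobutenone.

I have the two ends. What I lack is the top of the path. How high is the saddle point? How much does that answer depend on the kind of energy I quote? How much on the level, and how much on the medium?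

I settle the reference now. Energies are given in electronic energy at ωB97M-V/def2-TZVP//B3LYP-D3(BJ)/def2-SVP in the gas phase and a barrier is counted from the separated molecules, unless something else is named. The calculation puts this step at a barrier that comes to 16.9 kcal/mol above the separated molecules, in electronic energy at ωB97M-V/def2-TZVP//B3LYP-D3(BJ)/def2-SVP in the gas phase. That is my anchor, and I move away from it one rung at a time. The next rung reads a barrier that comes to 17.1 kcal/mol above the separated molecules, in electronic energy with zero-point energy at ωB97M-V/def2-TZVP//B3LYP-D3(BJ)/def2-SVP in the gas phase. Then I write down a barrier that comes to 16.7 kcal/mol above the separated molecules, in enthalpy at ωB97M-V/def2-TZVP//B3LYP-D3(BJ)/def2-SVP in the gas phase. One rung on, I have a barrier that comes to 30.4 kcal/mol above the separated molecules, in free energy (harmonic, 1 atm) at ωB97M-V/def2-TZVP//B3LYP-D3(BJ)/def2-SVP in the gas phase.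

In the treatment after Grimme, each vibration's entropy lies between that of a harmonic oscillator and that of a free rotor, the softer the vibration the closer to the rotor, while zero-point energy and enthalpy stay harmonic. With that treatment the step has a barrier that comes to 30.9 kcal/mol above the separated molecules, in free energy (low modes after Grimme, 1 atm) at ωB97M-V/def2-TZVP//B3LYP-D3(BJ)/def2-SVP in the gas phase.

The standard state remains. I change it and note a barrier that comes to 28.5 kcal/mol above the separated molecules, in free energy (harmonic, 1 M) at ωB97M-V/def2-TZVP//B3LYP-D3(BJ)/def2-SVP in the gas phase. Beside that I note a barrier that comes to 29.0 kcal/mol above the separated molecules, in free energy (low modes after Grimme, 1 M) at ωB97M-V/def2-TZVP//B3LYP-D3(BJ)/def2-SVP in the gas phase.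

Next I keep the structures and swap the method. Side by side, the barrier in electronic energy above the separated molecules in the gas phase, always with the saddle point and the minima on both sides as optimised at B3LYP-D3(BJ)/def2-SVP, comes to 9.6 kcal/mol at B3LYP-D3(BJ)/def2-SVP, 16.1 kcal/mol at B3LYP/6-31G(d), 15.2 kcal/mol at ωB97X-D/6-311+G(d,p), 14.2 kcal/mol at ωB97X-D/def2-SVP and 16.9 kcal/mol at ωB97M-V/def2-TZVP. I take each against the level of the geometry itself. One by one, then: in electronic energy in the gas phase, the change from B3LYP-D3(BJ)/def2-SVP to B3LYP/6-31G(d)//B3LYP-D3(BJ)/def2-SVP raises the barrier, counted from the separated molecules, by 6.5 kcal/mol. For the next one, in electronic energy in the gas phase, the change from B3LYP-D3(BJ)/def2-SVP to ωB97X-D/def2-SVP//B3LYP-D3(BJ)/def2-SVP raises the barrier, counted from the separated molecules, by 4.6 kcal/mol. And for the third, in electronic energy in the gas phase, the change from B3LYP-D3(BJ)/def2-SVP to ωB97X-D/6-311+G(d,p)//B3LYP-D3(BJ)/def2-SVP raises the barrier, counted from the separated molecules, by 5.6 kcal/mol.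

The medium is the last thing I touch. Two continuum media remain, each in two models. Taking them in turn, at B3LYP-D3(BJ)/def2-SVP, in electronic energy, a conductor-like polarizable continuum model of acetonitrile in place of the gas phase lowers the barrier, counted from the separated molecules, by 2.2 kcal/mol. Beside it, at B3LYP-D3(BJ)/def2-SVP, in electronic energy, the SMD (solvation model based on density) continuum model of acetonitrile in place of the gas phase lowers the barrier, counted from the separated molecules, by 2.5 kcal/mol. On to the other medium: at B3LYP-D3(BJ)/def2-SVP, in electronic energy, a conductor-like polarizable continuum model of toluene in place of the gas phase lowers the barrier, counted from the separated molecules, by 1.1 kcal/mol. Its partner model closes the list: at B3LYP-D3(BJ)/def2-SVP, in electronic energy, the SMD (solvation model based on density) continuum model of toluene in place of the gas phase moves the barrier, counted from the separated molecules, by 0.8 kcal/mol: the two values count as about the same.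

Now the end of the path. The step has a reaction energy that comes to -54.3 kcal/mol between the minima at the two ends of the path, in electronic energy at B3LYP-D3(BJ)/def2-SVP in the gas phase. It also has a reaction energy that comes to -54.6 kcal/mol between the minima at the two ends of the path, in electronic energy at ωB97M-V/def2-TZVP//B3LYP-D3(BJ)/def2-SVP in the gas phase.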